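Take this gold complex and its ring-closed partner: `[Au+:6]<-1(<-[C:5](CN[C:1](=[O:3])c2cc3c(-n4nnc(-c5ccccc5)c4)cccc3n2[OH:2])#[CH:4]1)<-[P:7](c1c(cccc1)-c1ccccc1)(C(C)(C)C)C(C)(C)C>>[Au:6](/[CH:4]=[C:5]1/[O:3][C:1](=[NH+]C1)c1n(c2cccc(c2c1)-n1cc(-c2ccccc2)nn1)[OH:2])<-[P:7](C(C)(C)C)(c1ccccc1-c1ccccc1)C(C)(C)C`. Start at the far end, at the phenyl group on the triazole ring. A triazole nitrogen joins the benzene ring of an indole, and the indole nitrogen carries a hydroxy group whose hydrogen is H2. The neighbouring indole carbon holds the amide carbon C1, with its oxygen O3. From the amide nitrogen, a methylene group leads to the alkyne carbon C5, which is triple-bonded to the terminal carbon C4. Gold Au6 holds C4 and C5 side-on and also holds phosphorus P7. The ligands on Au6 at the start include a biphenylyl di-tert-butylphosphine. The step is the closure of a five-membered ring by an amide oxygen on a gold-bound alkyne. In the drawing C5-O3 forms while Au6-C5 breaks. The structures and energies are those of OrbMol v2, which is a neural network potential. The system is a cation with one charge, computed without a counterion. This is a single step of the cycle, from a complex taken as already formed. Keep H2 and O3 in view through the rest of this note.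

The forecaster was given the drawing, the kind of step, the method and a note on the starting form, and no number. The forecaster pictured the cationic gold drawing electron density out of the triple bond it held through C4 and C5. The phosphine struck it as a strong donor whose tert-butyl groups and overhanging ring crowded the metal yet left the path of O3 to C5 open, and that donor seemed to temper the alkyne a little while supporting the vinyl gold taking shape. It judged the amide oxygen a good nucleophile, enriched by the electron-rich hydroxy-indole, and reasoned that the short tether made exo closure at the internal carbon C5 geometrically easy. The price, in its view, lay in bending the alkyne, turning the amide into position and slipping gold toward the terminal carbon C4. It reasoned that, with nothing around the cation to help, the charge moving from gold onto the new protonated ring had to spread through the large conjugated substituent, and it expected the well-stabilised iminium-like ring to give an exothermic step with a fairly early top to the barrier. Folded contacts in the starting form were thought to add a little to the climb. At the top of the barrier it pictured the forming bond still long, with the slipping of gold running ahead of that bond and gold staying near C4.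

Now the calculation. OrbMol v2 approximates ωB97M-V/def2-TZVPD, and a small network trained at this level on like steps corrected its electronic energies. The energies come first. The zero is the starting form, in gas-phase electronic energy. The step faces a barrier that comes to 11.5 kcal/mol. One initial conformer underlies the barrier. For the barrier the guess stood at 11.0 kcal/mol, 0.5 kcal/mol too low. End minus start comes to -0.6 kcal/mol, and the two count as level.

The geometry follows. C5-O3 is 2.06 Å at the top of the barrier and 1.47 Å in the final form. On C5-O3 at the saddle the forecaster offered 2.05 Å, which is 0.01 Å too short. Au6-C5 is 2.30 Å in the starting form, 2.73 Å at the top of the barrier and 2.99 Å in the final form. For Au6-C5 at the saddle point the guess was 2.70 Å, 0.03 Å too short. Au6-C4 moves from 2.27 Å in the starting form to 2.11 Å at the top of the barrier and to 2.06 Å in the final form. C4-C5 reads 1.25 Å at the top of the barrier, against 1.22 Å in the starting form and 1.31 Å in the final form. O3-C1 measures 1.24 Å at the top of the barrier, against 1.23 Å in the starting form and 1.29 Å in the final form. The angle P7-Au6-C4 runs from 177° at the top of the barrier to 175° in the final form. H2···O3 runs from 1.8 Å in the starting form to 2.4 Å at the top of the barrier and to 2.8 Å in the final form.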